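In `C[C:1]#[N+:7][CH-:3]/[C:6](C)=[N:9]/c1cccc(F)c1>>C[c:1]1[n:7][cH:3][c:6](C)[n:9]1-c1cccc(F)c1` the bond to be made is C1-N9, and the bonds that change their order are C3-C6, C1-N7 and C6-N9. Every atom of the reactant stands in the product. The step drawn here, read from left to right, is a ring closure of a C-imidoyl nitrile ylide to an imidazole.

What is the reactant? It is an open chain, with no ring apart from the aryl ring on N9. Read from the left, a methyl group sits on C1, and C1 is triply bonded to N7. N7 carries a formal positive charge and is singly bonded to C3. C3 carries a formal negative charge and one hydrogen, and is singly bonded to C6. C6 bears the second methyl group and is doubly bonded to N9. N9 bears a phenyl ring with a fluorine meta to the point of attachment.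

Where do the ends of the chain stand? Five atoms lie in a row: C1, N7, C3, C6, N9. C1 and N9 are the two ends, and they share no bond in the reactant.

What happens at each bond? C1-N9 forms and closes the chain into a ring. C3-C6, drawn single in the reactant, gains double-bond character. C1-N7 is drawn triple in the reactant and C6-N9 is drawn double; each ends as a ring bond of the product.

What is new in the product? It has a five-membered ring of C1, N7, C3, C6 and N9, and it carries no formal charge. The two methyl groups, the hydrogen on C3 and the fluorophenyl group stay on the atoms that bore them.

Gas phase, electronic energies, barriers from the reactant at its lowest located minimum; the geometries come from B3LYP-D3(BJ)/def2-SVP. Between B3LYP-D3(BJ)/def2-SVP and ωB97M-V/def2-TZVP this step's barrier moves by -0.5 kcal/mol: from 1.5 kcal/mol to 1.0 kcal/mol. The 42 steps of its class computed alike show -0.5 kcal/mol in the median for that change, eight of ten between -0.9 kcal/mol and +1.0 kcal/mol: this step lies inside that span. Between B3LYP-D3(BJ)/def2-SVP and ωB97M-V/def2-TZVP the class's median move is small, -0.5 kcal/mol: on a next step of this class computed alike it is the allowance that counts: 1.5 kcal/mol around the barrier at B3LYP-D3(BJ)/def2-SVP with the median added, as in eight of ten or more of these steps. On this step itself 1.5 kcal/mol with the median added gives 1.0 kcal/mol, 0.0 kcal/mol from the 1.0 kcal/mol at ωB97M-V/def2-TZVP: within that allowance; taken as it is, the barrier at B3LYP-D3(BJ)/def2-SVP misses that at ωB97M-V/def2-TZVP by 0.5 kcal/mol; this step is one of the 42 steps counted.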